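`c1ccc(-[c:8]2[n:10][n:7][cH:1][n:6][n:9]2)nc1.CO[C:3]#[CH:2]`

On the drawing, C8 of the azine carries a pyridine ring, joined through the pyridine carbon next to its ring nitrogen, and C1 carries a single hydrogen. The alkyne has a methoxy group on C3 and a hydrogen on C2. The reaction as drawn is `c1ccc(-[c:8]2[n:10][n:7][cH:1][n:6][n:9]2)nc1.CO[C:3]#[CH:2]>>CO[C:3]1=[CH:2][C@H:1]2[N:7]=[N:10][C@:8]1(c1ccccn1)[N:9]=[N:6]2`. As drawn, from left to right, this step is a Diels-Alder reaction of an azine with an alkyne.

The azine ring is six-membered and holds four nitrogens and two carbons. C8 is bonded to N9 and N10 in the ring, C1 to N6 and N7. N9 and N6 are bonded to each other, as are N10 and N7. Two bonds form: C8-C3 and C1-C2. So the carbon with the methoxy group joins the carbon with the pyridine ring, and the two carbons bearing hydrogen join each other. In the product C8 and C1 are bridgeheads, linked by three two-atom bridges, C3-C2, N10-N7 and N9-N6, each drawn as a double bond. The bonds from C8 and C1 to their ring nitrogens, C8-N9, C8-N10, N6-C1 and N7-C1, are drawn single there.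

To follow the path I need two conventions. Bond orders are Wiberg bond orders in the IAO basis. Unless something else is named, barriers are counted from the complex of the two partners and given in electronic energy, in the gas phase, at B3LYP-D3(BJ)/def2-SVP.

The atoms to watch are C8, C3, C1 and C2. In the calculation, the point at 3% of the stretch of the path in which the bonds change has an electronic energy at B3LYP-D3(BJ)/def2-SVP in the gas phase of 8.8 kcal/mol above the complex of the two partners, with 2.86 Å for C8-C3 (bond order 0.03), 2.44 Å for C1-C2 (0.09).

How high is the climb from the complex of the two partners? The climb comes out as a barrier of 17.6 kcal/mol in electronic energy above the complex of the two partners at B3LYP-D3(BJ)/def2-SVP in the gas phase, and as a barrier of 21.9 kcal/mol in electronic energy above the complex of the two partners at ωB97M-V/def2-TZVP//B3LYP-D3(BJ)/def2-SVP in the gas phase.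

Where on the path does that transition state lie? 33% of the stretch of the path in which the bonds change lies before the transition state. By the bond orders, how far along is it? The two forming bonds have made 29% of their change in bond order at the transition state, on average: by that measure (under 40% early, over 60% late) it is early; where it lies on the way, in per cent of the stretch, is another measure.

Of the two new bonds, which has come further at the transition state? At the transition state, C1-C2 is further along than C8-C3. Do C8-C3 and C1-C2 change together, or one after the other? Along the path C8-C3 lags behind C1-C2. And at what point on the stretch is each bond half changed? C1-C2 is half changed at 36% of the stretch of the path in which the bonds change, and C8-C3 is half changed at 69% of that stretch. Along the path the bonds change in one stage.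

Now look again at C8-C3 and C1-C2: the point at 74% of the stretch of the path in which the bonds change has an electronic energy at B3LYP-D3(BJ)/def2-SVP in the gas phase of 4.3 kcal/mol below the complex of the two partners, with 2.05 Å for C8-C3 (bond order 0.57), 1.55 Å for C1-C2 (0.94). From the point at 74% of that stretch the energy has 30.0 kcal/mol yet to fall to the minimum at the product end of the path. For the step as drawn, the calculation has a reaction energy of -34.3 kcal/mol in electronic energy between the minima at the two ends of the path at B3LYP-D3(BJ)/def2-SVP in the gas phase.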